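In `C[C:9]#[N+:1][O-:3].C/[N:6]=[CH:7]/CC(F)F>>C[C:9]1=[N:1][O:3][C@H:7](CC(F)F)[N:6]1C`, C9 carries a methyl group and is triply bonded to N1, which holds the formal positive charge; N1 is joined to O3, which holds the formal negative charge. In the other molecule, N6 carries a methyl group and is doubly bonded to C7. C7 carries one hydrogen and a methylene that leads on to a carbon with two fluorines.

The step drawn here, read from left to right, is a 1,3-dipolar cycloaddition of a nitrile oxide to an imine.

Partner A is `C[C:9]#[N+:1][O-:3]`, which bears N1, O3 and C9, and partner B is `C/[N:6]=[CH:7]/CC(F)F`, which bears N6 and C7.

Two bonds form, C9-N6 and O3-C7, and the product is a ring of five atoms: C9, N1, O3, C7 and N6. Both methyl groups stay where they were, one on a ring carbon and one on a ring nitrogen, and the drawing gives C7 a defined configuration. C9-N1 goes from triple to double as drawn, and N6-C7 drops to a single bond. Several things stay open. How long are the new bonds at the transition state, and how far has each come? Which partner gives up electrons? What does it cost to bend each partner into shape? How high is the climb?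

The optimised transition state has lengths of 2.01 Å for C9-N6 and 2.46 Å for O3-C7 at the transition state. The finished ring has C9-N6 at 1.39 Å at the product end of the path and O3-C7 at 1.42 Å.

The charges are IAO charges and the bond orders are of Wiberg's kind, in the IAO basis, at B3LYP-D3(BJ)/def2-SVP. At the transition state, the new bonds stand at a bond order of 0.34 for C9-N6 at the transition state and a bond order of 0.16 for O3-C7. The three bonds already in place show a bond order of 2.11 for C9-N1, a bond order of 1.71 for N6-C7 and a bond order of 1.33 for N1-O3. C9-N6 has made 30% of its change in bond order, and O3-C7 has made 17% of its change in bond order. The transition state is early. Along the path O3-C7 lags behind C9-N6, and the path runs in two stages through a single transition state, with no minimum between them.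

Which way does electron density move as the partners meet? Partner A has taken up 0.08 e of charge at the transition state, and partner B has given up 0.08 e of charge at the transition state.

Now the energies. Energies are given in electronic energy at ωB97M-V/def2-TZVP//B3LYP-D3(BJ)/def2-SVP in the gas phase, unless something else is named, and a barrier is counted from the separated molecules.

And the orbital gaps across the two partners? The gap from the HOMO of partner A to the LUMO of partner B at B3LYP-D3(BJ)/def2-SVP, 6.4 eV, is smaller than the gap from the HOMO of partner B to the LUMO of partner A at B3LYP-D3(BJ)/def2-SVP, 7.9 eV.

What does the bending cost? The electronic distortion energy of partner B at B3LYP-D3(BJ)/def2-SVP in the gas phase, 2.5 kcal/mol, is smaller than that of partner A, 20.3 kcal/mol. Bent into those shapes, the two partners meet with an electronic interaction energy of -17.5 kcal/mol between the two distorted partners at the transition state at B3LYP-D3(BJ)/def2-SVP in the gas phase.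

How high is the climb, then? The calculation gives a 9.7 kcal/mol barrier in electronic energy above the separated molecules at ωB97M-V/def2-TZVP//B3LYP-D3(BJ)/def2-SVP in the gas phase.

And where does the step end? The finished ring comes with a reaction energy of -46.9 kcal/mol in electronic energy between the separate, relaxed molecules of the two sides at ωB97M-V/def2-TZVP//B3LYP-D3(BJ)/def2-SVP in the gas phase.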